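What sits on the reacting atoms? In `CC/[CH:5]=[N+:4](/C)[O-:7]`, C5 carries an ethyl group and a hydrogen, N4 carries a methyl group and the formal positive charge, and O7 bears the formal negative charge. In `CC(=O)[C:8](C)=[CH2:3]`, C3 is a bare methylene end, while C8 carries a methyl group and an acetyl group. The whole change is `CC/[CH:5]=[N+:4](/C)[O-:7].CC(=O)[C:8](C)=[CH2:3]>>CC[C@H:5]1[N:4](C)[O:7][C@@:8](C)(C(C)=O)[CH2:3]1`. The step drawn here, read from left to right, is a 1,3-dipolar cycloaddition of a nitrone to an alkene. Two bonds form, C5-C3 and O7-C8, and C5-N4 and C3-C8 each drop to a single bond. The product `CC[C@@H]1C[C@](C)(C(C)=O)ON1C` holds a five-membered ring.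

How high should the climb be? The forecaster reasoned that the acetyl group would draw electron density out of the alkene and lower its empty orbital. It thought this orbital would suit the nitrone, so the barrier should sit below that of a plain alkene. The forecaster argued that two pi bonds would be traded for two sigma bonds, one of them a carbon-oxygen bond. It expected the lost conjugation of the carbonyl and the new quaternary carbon at C8 to eat into that gain. The step should still run downhill.

Which energy is meant, and counted from where? Energies are given in electronic energy at ωB97M-V/def2-TZVP//B3LYP-D3(BJ)/def2-SVP in the gas phase and a barrier is counted from the separated molecules, unless something else is named. The transition state computed for this step is the exo one. The climb comes out as a barrier of 11.9 kcal/mol at ωB97M-V/def2-TZVP//B3LYP-D3(BJ)/def2-SVP in the gas phase, in electronic energy, above the separated molecules. The blind forecast of 13.0 kcal/mol for the barrier in electronic energy above the separated molecules at ωB97M-V/def2-TZVP//B3LYP-D3(BJ)/def2-SVP in the gas phase was 1.1 kcal/mol too high, which counts as a hit.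

Does that number hold up once the nuclei are allowed to vibrate? With zero-point energy, the calculation has a barrier of 13.3 kcal/mol at ωB97M-V/def2-TZVP//B3LYP-D3(BJ)/def2-SVP in the gas phase, in electronic energy with zero-point energy, above the separated molecules. Enthalpy brings a barrier of 12.7 kcal/mol at ωB97M-V/def2-TZVP//B3LYP-D3(BJ)/def2-SVP in the gas phase, in enthalpy, above the separated molecules. Free energy leaves two choices open: how the low modes are treated and which standard state applies. The harmonic treatment yields a barrier of 26.8 kcal/mol at ωB97M-V/def2-TZVP//B3LYP-D3(BJ)/def2-SVP in the gas phase, in free energy (harmonic, 1 atm), above the separated molecules. For the low modes, the calculation offers a barrier of 27.2 kcal/mol at ωB97M-V/def2-TZVP//B3LYP-D3(BJ)/def2-SVP in the gas phase, in free energy (low modes after Grimme, 1 atm), above the separated molecules. The standard state of a free energy for dissolved molecules is a fixed molar concentration, in place of a fixed gas pressure. On that footing, treating the low modes as above leaves a barrier of 25.3 kcal/mol at ωB97M-V/def2-TZVP//B3LYP-D3(BJ)/def2-SVP in the gas phase, in free energy (low modes after Grimme, 1 M), above the separated molecules.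

What happens if only the method changes? Keeping the structures of the saddle point and of the minima on both sides as B3LYP-D3(BJ)/def2-SVP gave them, the barrier in electronic energy above the separated molecules in the gas phase is 4.9 kcal/mol at B3LYP-D3(BJ)/def2-SVP, 7.6 kcal/mol at M06-2X/6-31G(d), 13.4 kcal/mol at M06-2X/def2-TZVP, 11.0 kcal/mol at ωB97X-D/6-311+G(d,p) and 11.9 kcal/mol at ωB97M-V/def2-TZVP.

And a surrounding medium? The barrier, counted from the separated molecules, rises by 3.0 kcal/mol on the way from the gas phase into a conductor-like polarizable continuum model of acetonitrile, at B3LYP-D3(BJ)/def2-SVP, in electronic energy. For the other solvent, the barrier, counted from the separated molecules, rises by 1.7 kcal/mol on the way from the gas phase into a conductor-like polarizable continuum model of toluene, at B3LYP-D3(BJ)/def2-SVP, in electronic energy.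

Where does the step lead? The path ends at a reaction energy of -24.8 kcal/mol at ωB97M-V/def2-TZVP//B3LYP-D3(BJ)/def2-SVP in the gas phase, in electronic energy, between the minima at the two ends of the path. The step yields a reaction energy of -35.6 kcal/mol at ωB97M-V/def2-TZVP//B3LYP-D3(BJ)/def2-SVP in the gas phase, in electronic energy, between the separate, relaxed molecules of the two sides. The blind forecast of -23.0 kcal/mol for the reaction energy in electronic energy between the separate, relaxed molecules of the two sides at ωB97M-V/def2-TZVP//B3LYP-D3(BJ)/def2-SVP in the gas phase was 12.6 kcal/mol too high.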